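`C[S@@:2](=[O:4])[C:3]1(Cc2ccccc2)CC[CH2:7]1`

A methyl group and the oxygen O4 sit on the sulfur S2, which is bonded to C3, a quaternary carbon of a cyclobutane ring. C3 also bears a benzyl group. Its ring neighbour C7 is a methylene carbon, and one of the two hydrogens on C7 is named H7. As drawn, the reaction is `C[S@@:2](=[O:4])[C:3]1(Cc2ccccc2)CC[CH2:7]1>>C[S:2][OH:4].c1ccc(C[C:3]2=[CH:7]CC2)cc1`.

The step drawn here, read from left to right, is a sulfoxide syn elimination.

Which bonds change, and between which atoms? H7-C7 breaks and H7-O4 forms. C3-S2 breaks in the same step, which parts the sulfur unit from the ring. C7-C3 rises to a double bond. The sulfur-oxygen bond is drawn double in the reactant and single in the product.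

What is new in the two products? The carbon ring is now a cyclobutene, in which C3 bears the benzyl group and C7 a single hydrogen. In the small molecule, S2 bears the methyl group and O4, and O4 now bears the former H7.

The geometries come from B3LYP-D3(BJ)/def2-SVP; the barriers, electronic energies in the gas phase, count from the reactant at its lowest located minimum. This step's barrier reads 37.9 kcal/mol at M06-2X/def2-TZVP and 39.2 kcal/mol at ωB97M-V/def2-TZVP, a move by +1.3 kcal/mol. The median move among 121 steps of its class computed alike is +1.5 kcal/mol; eight of ten are found in the span from +1.0 kcal/mol to +1.8 kcal/mol: this step lies inside that span. For a next step computed alike expect the barrier at ωB97M-V/def2-TZVP within 0.5 kcal/mol of its barrier at M06-2X/def2-TZVP plus the class's median: in eight of ten cases or more a counted step stayed within the allowance. Left as it stands, this step's 37.9 kcal/mol at M06-2X/def2-TZVP lies 1.3 kcal/mol from its barrier at ωB97M-V/def2-TZVP; counting the median in, the sum is 39.4 kcal/mol, the distance 0.2 kcal/mol: within the allowance. This step is one of the 121 steps counted.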